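Look at the drawing first: `c1coc([C@@H:4]([CH:8]=[CH2:9])[S:7][C:6]#[N:5])c1>>c1coc(/[CH:4]=[CH:8]\[CH2:9][N:5]=[C:6]=[S:7])c1`. On the left, C4 carries the furan ring, a vinyl group made of C8 and C9, and the sulfur S7, which is bonded to the cyano carbon C6, with the nitrogen N5 at the end of that group. On the right, the furan ring still sits on C4, C4 and C8 share a double bond, C9 is bonded to N5, and N5, C6 and S7 make up an isothiocyanate group.

Reading the two sides against each other, N5-C9 forms and S7-C4 breaks. C4-C8 rises to a double bond, C8-C9 drops to a single bond, N5-C6 drops from a triple to a double bond, and C6-S7 rises to a double bond. The step drawn here, read from left to right, is a [3,3]-sigmatropic rearrangement of an allylic cyanate or thiocyanate to an isocyanate or isothiocyanate.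

At the saddle point, the reacting atoms form a ring of six atoms. That saddle point and the minima on both sides were optimised at B3LYP-D3(BJ)/def2-SVP in the gas phase, and every other level here is a single point on those optimised structures. How high is the barrier for this step? What does each of the other levels give for it, and what happens to the reaction energy from level to level?

Unless something else is named, barriers are counted from the reactant at its lowest located minimum and given in electronic energy, in the gas phase, at B3LYP-D3(BJ)/def2-SVP. For the starting figure, the calculation arrives at a barrier of 10.8 kcal/mol at B3LYP-D3(BJ)/def2-SVP in the gas phase, in electronic energy, above the reactant at its lowest located minimum. The first single point gives a barrier of 11.2 kcal/mol at B3LYP/6-31G(d)//B3LYP-D3(BJ)/def2-SVP in the gas phase, in electronic energy, above the reactant at its lowest located minimum. The second returns a barrier of 12.0 kcal/mol at B3LYP-D3(BJ)/def2-TZVP//B3LYP-D3(BJ)/def2-SVP in the gas phase, in electronic energy, above the reactant at its lowest located minimum. The third brings a barrier of 16.2 kcal/mol at PBE0-D3(BJ)/def2-TZVP//B3LYP-D3(BJ)/def2-SVP in the gas phase, in electronic energy, above the reactant at its lowest located minimum. The fourth stands at a barrier of 21.5 kcal/mol at M06-2X/def2-TZVP//B3LYP-D3(BJ)/def2-SVP in the gas phase, in electronic energy, above the reactant at its lowest located minimum.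

Now the reaction energies, with the isothiocyanate as the end point. The starting figure here is a -18.8 kcal/mol reaction energy at B3LYP-D3(BJ)/def2-SVP in the gas phase, in electronic energy, between the reactant and the product, each at its lowest located minimum. The first single point gives a -17.4 kcal/mol reaction energy at B3LYP/6-31G(d)//B3LYP-D3(BJ)/def2-SVP in the gas phase, in electronic energy, between the reactant and the product, each at its lowest located minimum. The second returns a -13.2 kcal/mol reaction energy at B3LYP-D3(BJ)/def2-TZVP//B3LYP-D3(BJ)/def2-SVP in the gas phase, in electronic energy, between the reactant and the product, each at its lowest located minimum. The third brings a -14.2 kcal/mol reaction energy at PBE0-D3(BJ)/def2-TZVP//B3LYP-D3(BJ)/def2-SVP in the gas phase, in electronic energy, between the reactant and the product, each at its lowest located minimum. The fourth stands at a -11.0 kcal/mol reaction energy at M06-2X/def2-TZVP//B3LYP-D3(BJ)/def2-SVP in the gas phase, in electronic energy, between the reactant and the product, each at its lowest located minimum.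

How far does each barrier sit from the starting figure? Taking the levels in the same order, going from B3LYP-D3(BJ)/def2-SVP to B3LYP/6-31G(d)//B3LYP-D3(BJ)/def2-SVP, in electronic energy in the gas phase, moves the barrier, counted from the reactant at its lowest located minimum, by 0.4 kcal/mol: the two values count as about the same. Next, going from B3LYP-D3(BJ)/def2-SVP to B3LYP-D3(BJ)/def2-TZVP//B3LYP-D3(BJ)/def2-SVP, in electronic energy in the gas phase, raises the barrier, counted from the reactant at its lowest located minimum, by 1.2 kcal/mol. Third, going from B3LYP-D3(BJ)/def2-SVP to PBE0-D3(BJ)/def2-TZVP//B3LYP-D3(BJ)/def2-SVP, in electronic energy in the gas phase, raises the barrier, counted from the reactant at its lowest located minimum, by 5.4 kcal/mol. Finally, going from B3LYP-D3(BJ)/def2-SVP to M06-2X/def2-TZVP//B3LYP-D3(BJ)/def2-SVP, in electronic energy in the gas phase, raises the barrier, counted from the reactant at its lowest located minimum, by 10.7 kcal/mol.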